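`C[C:7](=O)[O:4][C:2](=O)[O:1]O`

The ring of reacting atoms at the saddle point has four members, C7, O4, C2 and O1, in `C[C:7](=O)[O:4][C:2](=O)[O:1]O>>C[C:7](=O)[O:1]O.O=[C:2]=[O:4]`. A carbon-oxygen bond forms, two carbon-oxygen bonds break and a carbon-oxygen single bond becomes a double bond: this step and the other members of its class, steps that start from one molecule, taken from two public data sets and computed anew, share this pattern of bonds. The sorting looks at the changing bonds and at which of them share an atom, at nothing beyond in the molecule; the members hold up to 10 non-hydrogen atoms.

What is the reactant? It is one open chain of eight non-hydrogen atoms with no formal charge. A methyl group and a carbonyl oxygen sit on C7, the carbon of an acetyl group. O4 links C7 to C2, and this places O4 between two carbonyl carbons. C2 carries a carbonyl oxygen of its own, and its third neighbour is O1. O1 carries a hydroxyl oxygen, and the chain ends in this hydroperoxy group.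

How do C7 and O1 stand in the drawing of the reactant? O4 and C2 lie between them in the chain, and no bond joins them.

Which bonds change? C7-O4 breaks. C2-O1 breaks. C7-O1 forms in the same step. C2-O4 rises to a double bond.

What is new in the products? One molecule gives two. The new C7-O1 bond belongs to peracetic acid, `C[C:7](=O)[O:1]O`, where C7 now bears the methyl group, its carbonyl oxygen and O1, and O1 bears C7 and the hydroxyl oxygen. The other product is carbon dioxide, `O=[C:2]=[O:4]`, where C2 bears two double bonds, one to O4 and one to its carbonyl oxygen.

B3LYP-D3(BJ)/def2-SVP for energies, geometries and harmonic frequencies alike, an ideal gas at 298.15 K and 1 atm; in this class one molecule passes through the saddle point, and barriers count from the minimum at the reactant end of the path. Three terms lead from the electronic barrier to the free energy of activation: zero-point energy, thermal enthalpy, and minus the temperature times the entropy, each as a change. This step's barrier goes from 32.3 kcal/mol in electronic energy to 32.2 kcal/mol in free energy: by -0.1 kcal/mol. 110 of this class's steps give a median correction of -2.1 kcal/mol; their middle four fifths span -3.4 kcal/mol to -0.9 kcal/mol; the step told here lies over that range. An estimate for a further step of the class: its electronic barrier with 2.1 kcal/mol taken off, give or take 1.3 kcal/mol; at least four counted steps in five bear that out. Here: 32.3 kcal/mol less 2.1 kcal/mol leaves 30.2 kcal/mol, against 32.2 kcal/mol computed: 2.0 kcal/mol apart, outside the margin.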